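Start with what the drawings show. The alkyne `C[C:9]#[C:5]C(F)F` has a difluoromethyl group on C5 and a methyl group on C9, and it is the same partner in both reactions. The azide `[N-:8]=[N+:7]=[N:6]c1cccc(Cl)c1` carries a 3-chlorophenyl group on N6, while the azide `C=CN=[N+]=[N-]` carries a vinyl group on that same nitrogen. Drawn with labels, the 3-chlorophenyl reaction is `Clc1cccc([N:6]=[N+:7]=[N-:8])c1.C[C:9]#[C:5]C(F)F>>C[c:9]1[n:8][n:7][n:6](-c2cccc(Cl)c2)[c:5]1C(F)F` and the vinyl reaction is `C=C[N:6]=[N+:7]=[N-:8].C[C:9]#[C:5]C(F)F>>C=C[n:6]1[n:7][n:8][c:9](C)[c:5]1C(F)F`. In each, N6-C5 and N8-C9 are the two new bonds. Both products have a five-membered ring. That leaves one change to think about, and it sits directly on a reacting atom: the group that varies is attached to N6, which gains a bond.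

The forecaster reasoned that the chlorine on the ring would pull electron density out of the azide. It expected that pull to dull the nucleophilicity of N8. It reasoned that the phenyl ring would resist being partly decoupled from the azide as the azide bends. The forecaster thought that the vinyl group would feed electron density into the azide more freely. It expected the vinyl azide to cost less as it bends and twists toward the alkyne. The forecaster concluded that the vinyl member would have the lower barrier. It guessed a size for that gap too.

Unless the sentence names something else, read every energy as electronic energy at ωB97M-V/def2-TZVP on geometries from B3LYP-D3(BJ)/def2-SVP in the gas phase and every barrier as measured from the complex of the two partners. On which member has which barrier, the blind forecast that the vinyl member would have the lower barrier holds: the barrier in electronic energy above the complex of the two partners at ωB97M-V/def2-TZVP//B3LYP-D3(BJ)/def2-SVP in the gas phase for the vinyl member, 23.6 kcal/mol, is lower than that for the 3-chlorophenyl member, 24.7 kcal/mol. The blind forecast of 1.2 kcal/mol for the gap by which the vinyl member would lie below the other, both barriers taken in electronic energy above the complex of the two partners at ωB97M-V/def2-TZVP//B3LYP-D3(BJ)/def2-SVP in the gas phase, came out 0.1 kcal/mol too large, which counts as a hit. Side by side in the calculation, the barrier in electronic energy above the complex of the two partners at ωB97M-V/def2-TZVP//B3LYP-D3(BJ)/def2-SVP in the gas phase of the 3-chlorophenyl member lies 1.1 kcal/mol above that of the vinyl member.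

Now open each transition state and take the two new bonds one at a time. The bond orders are of Wiberg's kind, in the IAO basis and the charges are IAO charges, at B3LYP-D3(BJ)/def2-SVP. The bond to ask about is N6-C5, on the nitrogen that holds the varied group. Then comes N8-C9, at the other end of the azide. Comparing the two bonds inside each member, N8-C9 and N6-C5 are about equally far along at the transition state of the 3-chlorophenyl member, and N8-C9 and N6-C5 are about equally far along at the transition state of the vinyl member. As for the place of the saddle point on the path, the transition state is early in both members.

Beyond these two bonds, the reader can look at the reacting atoms and at how evenly the bonds change. The two members are about the same in the mean share of their change in bond order that the two forming bonds have made, the charge on N6, the charge on N8, the charge on C5, the charge on C9 and the synchronicity, all at the transition state.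

The step ends at the two products, and there the members can be set side by side once more. At that end of the path, the reaction energy in electronic energy between the minima at the two ends of the path at ωB97M-V/def2-TZVP//B3LYP-D3(BJ)/def2-SVP in the gas phase for the 3-chlorophenyl member, -64.9 kcal/mol, is higher than that for the vinyl member, -66.3 kcal/mol. A second pair of barriers comes last: a 19.0 kcal/mol barrier in electronic energy above the complex of the two partners at B3LYP-D3(BJ)/def2-SVP in the gas phase for the vinyl member and a 20.4 kcal/mol barrier in electronic energy above the complex of the two partners at B3LYP-D3(BJ)/def2-SVP in the gas phase for the 3-chlorophenyl member.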